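The bonds to make in `[cH:7]1[cH:3][cH:11][n:1][n:5][cH:8]1.CC(=O)N[CH:4]=[CH2:6]>>CC(=O)N[C@H:4]1[C@H:8]2[CH:7]=[CH:3][C@H:11]([N:1]=[N:5]2)[CH2:6]1` are C11-C6 and C8-C4. Both are new carbon-carbon bonds, and they tie the two ends of the vinyl group to opposite corners of the ring. C6-C4 drops to a single bond. Around the ring, C11-N1, N5-C8, C3-C11 and C7-C8 each drop to a single bond, while N1-N5 and C7-C3 each rise to a double bond. The acetylamino group stays on C4 throughout. As drawn, from left to right, this step is a Diels-Alder reaction of an azine with an alkene.

When a colleague quotes me the barrier of a step, my next question is which barrier. How high is the saddle point over the two starting molecules? What does that figure become as each correction goes on? And where does the path end, relative to where it began?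

Before any figure, a ground rule: read every energy as electronic energy at ωB97M-V/def2-TZVP on geometries from B3LYP-D3(BJ)/def2-SVP in the gas phase unless the sentence names something else, and every barrier as measured from the separated molecules. The bare figure is a barrier of 26.6 kcal/mol above the separated molecules, in electronic energy at ωB97M-V/def2-TZVP//B3LYP-D3(BJ)/def2-SVP in the gas phase.

The next entry on my list brings in zero-point energy. Here we have a barrier of 27.9 kcal/mol above the separated molecules, in electronic energy with zero-point energy at ωB97M-V/def2-TZVP//B3LYP-D3(BJ)/def2-SVP in the gas phase. For the size of that correction alone, at B3LYP-D3(BJ)/def2-SVP in the gas phase, electronic energy with zero-point energy in place of electronic energy raises the barrier, counted from the separated molecules, by 1.3 kcal/mol.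

Enthalpy is the next stop. The saddle point sits at a barrier of 27.2 kcal/mol above the separated molecules, in enthalpy at ωB97M-V/def2-TZVP//B3LYP-D3(BJ)/def2-SVP in the gas phase. Looked at as a correction, at B3LYP-D3(BJ)/def2-SVP in the gas phase, enthalpy in place of electronic energy moves the barrier, counted from the separated molecules, by 0.6 kcal/mol, which counts as about the same.

Then comes free energy, the figure a synthetic chemist asks for. The calculation puts the saddle point at a barrier of 41.1 kcal/mol above the separated molecules, in free energy (harmonic, 1 atm) at ωB97M-V/def2-TZVP//B3LYP-D3(BJ)/def2-SVP in the gas phase. For the correction on its own, at B3LYP-D3(BJ)/def2-SVP in the gas phase, free energy (harmonic, 1 atm) in place of electronic energy raises the barrier, counted from the separated molecules, by 14.5 kcal/mol.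

Treating the low modes differently is the next choice. That choice brings a barrier of 41.4 kcal/mol above the separated molecules, in free energy (low modes after Grimme, 1 atm) at ωB97M-V/def2-TZVP//B3LYP-D3(BJ)/def2-SVP in the gas phase. As a correction, at B3LYP-D3(BJ)/def2-SVP in the gas phase, free energy (low modes after Grimme, 1 atm) in place of electronic energy raises the barrier, counted from the separated molecules, by 14.8 kcal/mol.

The standard state is the agreed reference condition at which a free energy is quoted, a set pressure for a gas or a set concentration for something dissolved. Switching the reference from a pressure to a concentration leaves two further figures to read. The harmonic version comes to a barrier of 39.2 kcal/mol above the separated molecules, in free energy (harmonic, 1 M) at ωB97M-V/def2-TZVP//B3LYP-D3(BJ)/def2-SVP in the gas phase. The version with the low modes treated comes to a barrier of 39.5 kcal/mol above the separated molecules, in free energy (low modes after Grimme, 1 M) at ωB97M-V/def2-TZVP//B3LYP-D3(BJ)/def2-SVP in the gas phase.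

Now the end of the path. The path shows a reaction energy of 1.5 kcal/mol between the minima at the two ends of the path, in electronic energy at B3LYP-D3(BJ)/def2-SVP in the gas phase. The calculation also shows a reaction energy of -5.3 kcal/mol between the minima at the two ends of the path, in electronic energy at ωB97M-V/def2-TZVP//B3LYP-D3(BJ)/def2-SVP in the gas phase.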